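`CO[C:3]1=[C:1](C)[C@H:4]2[C:6](C(F)(F)F)=[CH:8][C@@H:2]1[C:11](=O)[O:9]2>>O=[C:11]=[O:9].CO[c:3]1[cH:2][cH:8][c:6](C(F)(F)F)[cH:4][c:1]1C`

`CO[C:6]1=[CH:8][C@@H:2]2[C:11](=O)[O:9][C@H:4]1[C:1](C)=[C:3]2OC>>CO[c:6]1[cH:8][cH:2][c:3](OC)[c:1](C)[cH:4]1.O=[C:11]=[O:9]`

The pair shown is made of two reactions of a single class: from left to right as drawn, a retro-Diels-Alder loss of carbon dioxide from the bicyclic adduct of a 2-pyrone and an alkyne each time.

Single change between the two: the group on C6 is a trifluoromethyl group in the trifluoromethyl member and a methoxy group in the methoxy member. The rest of the drawing reads the same for both members.

Left-hand side: one bicyclic molecule. Its six-membered carbon ring runs C1, C3, C2, C8, C6, C4 and holds two double bonds, C3-C1 and C8-C6. C2 and C4 are the bridgeheads, each with one hydrogen, and a bridge of C11 and O9 spans them, with a carbonyl oxygen on C11.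

Right-hand side: two molecules, carbon dioxide and a benzene ring made of those same six carbons.

Gone on the right: C2-C11 and C4-O9, the two bonds that break. New on the right: C11 and O9, singly bonded on the left, are doubly bonded in carbon dioxide. No pair of atoms unbonded on the left is bonded on the right. In the ring, C2-C8, C2-C3, C6-C4 and C4-C1 are single on the left and benzene ring bonds on the right; C8-C6 and C3-C1 stop being localised double bonds and are benzene ring bonds too.

The changed group sits on C6 on both sides. On the left, C6 is one end of the C8-C6 double bond and the direct neighbour of C4, and neither broken bond touches C6 itself. C8 stands between C6 and C2. On the right, C6 is a benzene ring carbon flanked by C4 and C8, opposite C3.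

The reaction energies compared come from the single level B3LYP-D3(BJ)/def2-SVP, for the gas phase; the same structures, optimised at B3LYP-D3(BJ)/def2-SVP, are used for both kinds of energy, and the harmonic frequencies come from that level; lower means more negative or less positive, and a lower member is named only where the two differ by more than 1.0 kcal/mol; both reaction energies are defined alike: the difference between the separate, relaxed molecules of the two sides, with the left-hand side subtracted; each free energy is that of ideal gases at 1 atm and 298.15 K; one molecule ends as two in both reactions: translation and rotation are gained at the cost of vibration, a gain of entropy that the free energy counts and the electronic energy does not.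

In electronic energy the trifluoromethyl member shows a reaction energy of -50.0 kcal/mol, the methoxy member one of -45.8 kcal/mol: the trifluoromethyl member is lower in reaction energy by 4.2 kcal/mol.

Taken in free energy, the reaction energy is -63.2 kcal/mol in the trifluoromethyl member's case and -58.7 kcal/mol in the methoxy member's: the trifluoromethyl member is lower in reaction energy by 4.5 kcal/mol.

The methoxy member's reaction energy less the trifluoromethyl member's equals the energy of an exchange on paper, in which the methoxy member's reaction runs forwards and the trifluoromethyl member's backwards.

The shifts from electronic energy to free energy are -13.2 kcal/mol (the trifluoromethyl member) and -12.9 kcal/mol (the methoxy member); that takes the difference from +4.2 kcal/mol to +4.5 kcal/mol: a change of 0.3 kcal/mol.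

The count for this class covers 326 pairs built from 245 reactions: the median sizes are 13.4 kcal/mol for the shift of a reaction energy and 0.4 kcal/mol for the change of a difference; in eight pairs out of ten the change stays at 0.8 kcal/mol or less; of 247 pairs with a lower member in electronic energy, that member is still the lower in free energy in 213, the other one in none, and the call is too close in 34; that count includes this pair.

For a pair of the class that was not counted, no correction is applied: the difference in electronic energy is taken over in free energy, and eight times out of ten that misses by 0.8 kcal/mol or less; the ranking is kept in 213 of 247 ranked pairs; single reaction energies are shifted at least twice as much, 13.4 kcal/mol against 0.4 kcal/mol in the median; whether the harmonic treatment is right in itself, these counts do not say.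

Held against that rule, this pair's difference changes by 0.3 kcal/mol, within the rule's 0.8 kcal/mol; and the trifluoromethyl member keeps the lower reaction energy from electronic energy to free energy.

How often such an estimate holds was counted on some computed cases of the class; for further cases it may hold less often.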